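Given `Cn1[n:8]([CH2:2]CN)c(c2c(cccc2)c1=O)=O.C1([N:4](C(=O)c2c1cccc2)[O:5])=O>>C(N)[CH:2][n:8]1n(c(c2ccccc2c1=O)=O)C.c1cc2C([N:4]([OH:5])C(c2cc1)=O)=O`, the forecaster reasoned that the electrophilic oxyl radical at O5 should take H2 from C2 and leave a carbon radical. Read left to right, the step is a hydrogen atom transfer to the phthalimide N-oxyl radical. The forecaster was given the structures, the bonds that change, the method and the questions, but no number. The forecaster reasoned that the lone pair of N8 would give the radical on C2 some stabilisation. It judged that this gain would be smaller than beside a simple amine because the adjacent ring carbonyl group would draw that lone pair away. The electron-poor ring was thought to reduce the polar match with the oxyl. The aminomethyl group on C2 should add a small stabilisation. The forecaster argued that the inductive withdrawal of this group would partly cancel that benefit. The forecaster assumed that the intrinsic barrier of this step would be moderate. Contacts between the amino group and the oxyl or its carbonyl groups might hold the two reactants together. The forecaster reasoned that losing part of those contacts would raise the barrier. For the transition state the forecaster pictured a nearly central, slightly late transfer. The hydrogen should lie slightly closer to O5 than to C2. The forecaster reasoned that C2-H2 would be the longer of the two distances because of the larger covalent radius of carbon.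

Barriers are counted from the two partners' complex, in gas-phase electronic energy. The origin of both geometries and energies is OrbMol v2, which is a neural network potential. The potential was fitted to ωB97M-V/def2-TZVPD. Every electronic energy holds a correction from a small network taught on similar steps at the potential's target DFT level. For the climb of this step the calculation arrives at a 26.7 kcal/mol barrier; the blind forecast of 15.0 kcal/mol for the barrier lay 11.7 kcal/mol too low. The step also carries an energy of reaction of 16.6 kcal/mol from start to end of the path, with the products together as one complex. On the carbon side of the moving hydrogen the series is N8-C2 measuring 1.46 Å at the path's reactant end, N8-C2 measuring 1.40 Å in the transition state and N8-C2 measuring 1.38 Å at the path's end. On the oxygen side it reads N4-O5 measuring 1.25 Å at the path's start, N4-O5 measuring 1.33 Å at the transition state and N4-O5 measuring 1.37 Å at the product end. The bond that breaks shows C2-H2 of length 1.09 Å in the path's first minimum. Against that stands C2-H2 measuring 1.35 Å in the transition state, and the guess of 1.31 Å for C2-H2 turned out 0.04 Å too short. The bond that forms shows H2-O5 measuring 0.98 Å at the path's end. Set beside it is H2-O5 measuring 1.20 Å in the transition state; the forecast of 1.19 Å for H2-O5 was 0.01 Å too short. Only one starting conformer and arrangement of the partners was followed. The electronic energies contain no zero-point energy, and a hydrogen moves in this step.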